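Which bonds form and which break? The first reaction is drawn as `C=[C:4](C)[CH:9](O)[CH2:3][NH:11]N>>O[CH:9]=[CH2:3].C=[C:4](C)[NH:11]N`. Reading across the arrow, N11-C4 forms, C9-C4 breaks and C3-N11 breaks. C9-C3 rises to a double bond. The second reaction is drawn as `O=[C:2]([NH2:5])[CH:8]1CC1>>C1C[CH2:8]1.O=[C:2]=[NH:5]`. Here C8-H5 forms, N5-H5 breaks and C2-C8 breaks. N5-C2 rises to a double bond.

Now to what these molecules are, which is how I read any scheme: groups and handles, then the arrow. The starting material of the first reaction is a short open chain. One end is an alkene with a methyl group on it, the middle is a secondary alcohol, and the other end is a methylene carbon joined to a hydrazine unit. C4 is the alkene carbon that bears the methyl group. C9 is the carbon next to it, and it carries the hydroxyl group. C3 is the methylene carbon beyond C9, and N11 is the hydrazine nitrogen bonded to C3. The terminal nitrogen beside N11 has no label and stays on N11 throughout.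

Track N11 through the drawing. It starts on C3 and ends on C4. The chain is cut between C4 and C9, and C9 and C3 leave as a two-carbon unit with the hydroxyl group still on C9. That unit is vinyl alcohol, a simple enol. The other product keeps the alkene and the methyl group at C4, and C4 now carries the hydrazine unit through N11. What stands at the end that was absent at the start is an enol and a nitrogen sitting directly on an alkene carbon.

The starting material of the second reaction is a primary amide on a cyclopropane ring, a ring of three carbons. C8 is the ring carbon that carries the amide group, C2 is the carbonyl carbon, N5 is the amide nitrogen and H5 is one of the hydrogens on N5. H5 starts on N5 and ends on C8. The ring stays whole, and C8 takes H5 in place of C2. The ring comes away as plain cyclopropane. The fragment that leaves is isocyanic acid, with C2 doubly bonded to both its neighbours and N5 keeping one hydrogen.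

The two drawings share a shape of change. In each, one atom shifts from one end of a short path to the other, a carbon-carbon bond is cut, a bond to nitrogen breaks, and a new double bond appears in a fragment that leaves. At the saddle point of each reaction the reacting atoms form a ring of four atoms. In the open chain that ring runs through C4, C9, C3 and N11. In the amide it runs through C8, C2, N5 and H5. The atom that shifts is a nitrogen with its partner nitrogen in the open chain, and a hydrogen in the amide. The surroundings differ in much else: an alkene, an alcohol and a hydrazine unit on one side, a carbonyl group and a small carbon ring on the other.

With the two drawings side by side, in the second reaction a hydrogen is among the atoms whose bonds form or break, in the first reaction none is; both start from one molecule and end as more than one; the two are paired because their electronic barriers lie within 5.0 kcal/mol, their heavy atoms within three, they share no molecule and are not of one class. Hydrogens sit all over both drawings: on carbon, nitrogen and oxygen in the open chain, on carbon and nitrogen in the amide.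

Each barrier is counted from the minimum at the reactant end of the path; all stand at ωB97M-V/def2-TZVP on geometries from B3LYP-D3(BJ)/def2-SVP in the gas phase. Temperature 298.15 K; zero-point and thermal terms from a frequency calculation at B3LYP-D3(BJ)/def2-SVP.

For the first reaction, in kcal/mol: 77.4 in electronic energy, 74.4 with zero-point energy, 74.2 as an enthalpy, 75.1 as a free energy (harmonic, 1 atm), 75.0 as a free energy (low modes after Grimme, 1 M). From electronic energy to free energy, the second reaction's barrier in kcal/mol reads 78.8 (electronic energy), 74.3 (zero-point energy added), 74.2 (enthalpy), 74.6 (free energy, harmonic, 1 atm), 74.5 (free energy, low modes after Grimme, 1 M).

From 1 atm to 1 M neither free-energy barrier moves: in each reaction one species becomes one saddle point. What is left of the last step once the standard state is set aside, about -0.2 in the first reaction and about -0.1 kcal/mol in the second, is the low modes' treatment after Grimme.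

In electronic energy the second reaction's barrier is the higher by 1.4 kcal/mol; in free energy (low modes after Grimme, 1 M) the two lie within 1.0 kcal/mol of each other: the gap has closed to within that mark. Zero-point energy changes the first reaction's barrier less the second's by +1.5, the step to enthalpy by -0.1, the step to free energy by +0.5 and the last step by 0.0 kcal/mol: +1.9 kcal/mol in all, from -1.4 kcal/mol in electronic energy to +0.5 kcal/mol in free energy (low modes after Grimme, 1 M); a plus raises the first reaction's barrier against the second's. Of the four steps zero-point energy moves the gap most; among pairs of this kind (a hydrogen at the changing bonds in one reaction alone; both from one molecule to more than one) chosen as this one is, computed alike, in which one step leads at all, it is that step in 81 of every 100. Zero-point energy shifts the second reaction's barrier by -4.5 and the first reaction's by -3.0 kcal/mol; the lower of the two steps is the second reaction's.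

In the amide drawing, N5-H5 breaks, and it sits on the amide nitrogen, at the end of the group that hangs off the ring. As drawn, the first reaction starts with twelve bonds to hydrogen, the second with seven. The first reaction has twelve modes above 2,500 cm-1 in the reactant and twelve at the saddle point; the second has seven and six; in both the first count equals the number of bonds to hydrogen atoms; in the second reaction one bond to hydrogen breaks, N5-H5, and one such mode is missing at the saddle point; in the first reaction none breaks and none is missing. Of the two zero-point steps the modes above 2,500 cm-1 give +0.1 in the first reaction and -5.5 kcal/mol in the second, the lower in the second reaction; all other modes together give -3.1 in the first and +1.0 kcal/mol in the second. As in 82 of 100 pairs of this kind, the reaction with a hydrogen among the atoms whose bonds form or break has the lower zero-point step; this share is counted over all pairs of the kind, and asks only which zero-point step is the lower. Stretches of bonds to hydrogen make up the modes above 2,500 cm-1; the second reaction's saddle point has one such stretch fewer than the reactant, that of the bond to hydrogen that breaks, and that stretch's zero-point energy comes off the barrier; all other modes together close again 4.1 kcal/mol of the gap of 5.6 kcal/mol that the modes above 2,500 cm-1 put between the two zero-point steps.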